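In `C[n:9]1[n:6][c:1](-c2ccc(F)cc2)[o:3][c:8]1=O` a methyl group sits on N9, a para-fluorophenyl group sits on C1, and C8 carries an exocyclic carbonyl oxygen. N6 and O3 bear no substituent. The five ring atoms run from C1 to N6, N9, C8 and O3, and back to C1. The reactant bears no formal charge as drawn.

The reaction as drawn is `C[n:9]1[n:6][c:1](-c2ccc(F)cc2)[o:3][c:8]1=O>>C[N-:9][N+:6]#[C:1]c1ccc(F)cc1.O=[C:8]=[O:3]`.

The step drawn here, read from left to right, is a loss of carbon dioxide from a 1,3,4-oxadiazol-2(3H)-one to a nitrile imine.

Which bonds of the ring are lost? Two bonds break: C1-O3 and N9-C8. O3 and C8 are neighbours in the ring, so these two breaks divide the ring into two pieces. One piece holds C1, N6 and N9. The other holds O3, C8 and the exocyclic oxygen.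

What does the piece with C8 become? C8-O3 rises to a double bond. C8 now bears two oxygen atoms, each joined to it by a double bond, and nothing else. This is `O=C=O`, a neutral molecule with no ring.

What does the piece with C1 become? It is the open chain `C[N-:9][N+:6]#[C:1]c1ccc(F)cc1`. C1 bears the para-fluorophenyl group and a triple bond to N6, as drawn. N6 carries the formal positive charge. N9 stays bonded to N6, bears the methyl group and carries the formal negative charge.

What stays untouched? No bond within the para-fluorophenyl group or the methyl group changes, and no hydrogen moves.

Gas phase, electronic energies, barriers from the reactant at its lowest located minimum; the geometries come from B3LYP-D3(BJ)/def2-SVP.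

The barrier of this step: 59.4 kcal/mol at M06-2X/def2-TZVP; 60.7 kcal/mol at ωB97M-V/def2-TZVP; the move, +1.3 kcal/mol.

For that change the class's median is +0.8 kcal/mol over 83 steps computed alike; eight of ten lie between +0.5 kcal/mol and +1.4 kcal/mol; this step lies inside that span.

For a next step of this class computed alike: add the class's median to the barrier at M06-2X/def2-TZVP and allow for 0.6 kcal/mol: in eight of ten or more of these steps the sum lay that near the barrier at ωB97M-V/def2-TZVP.

On this step itself 59.4 kcal/mol with the median added gives 60.2 kcal/mol, 0.5 kcal/mol from the 60.7 kcal/mol at ωB97M-V/def2-TZVP: within that allowance; with nothing added the two barriers lie 1.3 kcal/mol apart; this step is one of the 83 steps counted.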